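In `N1O[CH:8]([OH:3])[N:2]=[CH:5]1>>N1O[CH:8]=[N:2][CH:5]1[OH:3]` the bond C5-O3 has to be made and the bond C8-O3 has to be broken, with the oxygen O3 common to both. By its class are meant the steps of two public data sets, computed anew, that share its pattern of bonds formed, broken and changed in order between the same elements. The reactant, `[OH:3][CH:8]1[N:2]=[CH:5]NO1`, is a neutral five-membered ring of two carbons, two nitrogens and one oxygen. Walking round it, one meets a nitrogen that bears a hydrogen, the ring oxygen bonded to that nitrogen, then C8, N2 and C5, and C5 closes the ring onto the first nitrogen. C8 is a saturated carbon with four single bonds: to the ring oxygen, to N2, to the hydroxyl oxygen O3 and to its one hydrogen. N2 bears no hydrogen; it is singly bonded to C8 and doubly bonded to C5. C5 bears one hydrogen and, beside its double bond to N2, has a single bond to the nitrogen that carries hydrogen. O3 carries a hydrogen of its own, and that hydrogen stays on O3 on both sides of the arrow. The step is a shift of the hydroxyl group from C8 to C5, across N2, within the one ring. C5-N2 drops to a single bond, and C8-N2 rises to a double bond. At the saddle point the reacting atoms C8, O3, C5 and N2 form a ring of four atoms. The ring oxygen and the nitrogen bearing hydrogen take part in no bond change. In the product, `[OH:3][CH:5]1[N:2]=[CH:8]ON1`, C5 is the new saturated carbon and bears the hydroxyl group, while C8 now bears its hydrogen and the ring oxygen beside a double bond to N2. Barriers from the minimum at the reactant end of the path, in electronic energy, in the gas phase, on geometries optimised at B3LYP-D3(BJ)/def2-SVP. Between B3LYP/def2-SVP and B3LYP-D3(BJ)/def2-SVP this step's barrier moves by -0.4 kcal/mol: from 63.6 kcal/mol to 63.2 kcal/mol. Among the 72 steps of its class computed alike the median move is -0.7 kcal/mol; between -1.3 kcal/mol and -0.2 kcal/mol lie eight of ten: this step lies inside that span. What to allow for on a next step of this class computed alike: 0.6 kcal/mol around the barrier at B3LYP/def2-SVP with the class's median added, as in eight of ten or more of these steps. This step's own sum, 62.9 kcal/mol, misses its barrier at B3LYP-D3(BJ)/def2-SVP by 0.3 kcal/mol: within the allowance; with nothing added the two barriers lie 0.4 kcal/mol apart; this step is one of the 72 steps counted.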